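`CC(C)/[CH:8]=[CH:7]/[CH+][CH:1]=[CH2:5]`

Start with the bonds. One new bond has to be made, C5-C8, and no bond breaks outright. C5-C1 drops to a single bond, and C7-C8 drops to a single bond. What are you looking at? The cation you start from is `CC(C)/[CH:8]=[CH:7]/[CH+][CH:1]=[CH2:5]`, an open chain. It has a methylene end at C5, then C1, then the carbon that carries the positive charge, then C7, and finally C8 with its isopropyl group. Count along the chain from C5 to C8 and you pass five carbons, so joining the two ends closes a five-membered ring. That ring is the product, `CC(C)[C@@H:8]1[CH2:5][CH+:1]C=[CH:7]1`. Where is the charge in the drawing now? On C1, and the remaining double bond joins C7 to the carbon that was cationic in the open chain.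

The saddle point of this step and the minima on both sides were optimised at B3LYP-D3(BJ)/def2-SVP. Three further levels are single points on those same structures: M06-2X/6-31G(d), PBE0-D3(BJ)/def2-SVP and ωB97X-D/def2-TZVP. That leaves three open questions for you. What does moving to each of these levels do to the barrier? How high is the barrier at each level? And what becomes of the reaction energy?

One convention comes in here: what follows is electronic energy at B3LYP-D3(BJ)/def2-SVP in the gas phase wherever nothing else is named, with each barrier counted from the reactant at its lowest located minimum.

Take the shifts now, one level at a time. In electronic energy in the gas phase, the change from B3LYP-D3(BJ)/def2-SVP to M06-2X/6-31G(d)//B3LYP-D3(BJ)/def2-SVP lowers the barrier, counted from the reactant at its lowest located minimum, by 2.3 kcal/mol. For the second of the single points, in electronic energy in the gas phase, the change from B3LYP-D3(BJ)/def2-SVP to PBE0-D3(BJ)/def2-SVP//B3LYP-D3(BJ)/def2-SVP lowers the barrier, counted from the reactant at its lowest located minimum, by 2.6 kcal/mol. For the third, in electronic energy in the gas phase, the change from B3LYP-D3(BJ)/def2-SVP to ωB97X-D/def2-TZVP//B3LYP-D3(BJ)/def2-SVP lowers the barrier, counted from the reactant at its lowest located minimum, by 1.4 kcal/mol.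

What are the barriers themselves? Beginning at the level of the geometry and taking the others in the same order, keeping the structures of the saddle point and of the minima on both sides as B3LYP-D3(BJ)/def2-SVP gave them, the barrier in electronic energy above the reactant at its lowest located minimum in the gas phase is 14.3 kcal/mol at B3LYP-D3(BJ)/def2-SVP, 12.0 kcal/mol at M06-2X/6-31G(d), 11.7 kcal/mol at PBE0-D3(BJ)/def2-SVP and 12.9 kcal/mol at ωB97X-D/def2-TZVP.

And the reaction energy, from the open chain to the five-membered ring? The level of the geometry yields a reaction energy in electronic energy between the separate, relaxed molecules of the two sides at B3LYP-D3(BJ)/def2-SVP in the gas phase that comes to -6.3 kcal/mol. The first of the single points yields a reaction energy in electronic energy between the separate, relaxed molecules of the two sides at M06-2X/6-31G(d)//B3LYP-D3(BJ)/def2-SVP in the gas phase that comes to -11.3 kcal/mol. The second yields a reaction energy in electronic energy between the separate, relaxed molecules of the two sides at PBE0-D3(BJ)/def2-SVP//B3LYP-D3(BJ)/def2-SVP in the gas phase that comes to -13.0 kcal/mol. The third yields a reaction energy in electronic energy between the separate, relaxed molecules of the two sides at ωB97X-D/def2-TZVP//B3LYP-D3(BJ)/def2-SVP in the gas phase that comes to -11.2 kcal/mol.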